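The diene `C[C:5]1=[CH:2]C[CH:8]=[CH:4]1` is a five-membered ring. Its two reacting ends, C2 and C8, are joined through the ring methylene. C2 has the methyl-bearing C5 next to it, while C8 has C4 next to it, and C4 carries only hydrogen. The partner `FC(F)[CH:3]=[O:7]` is an aldehyde: C3 carries the difluoromethyl group and is doubly bonded to O7.

Which ends can pair up? In the meta pairing, drawn in its endo form as `C[C:5]1=[CH:2]C[CH:8]=[CH:4]1.FC(F)[CH:3]=[O:7]>>C[C:5]1=[CH:4][C@@H:8]2C[C@H:2]1[C@H:3](C(F)F)[O:7]2`, C2-C3 and C8-O7 form. In the para pairing, drawn in its endo form as `C[C:5]1=[CH:2]C[CH:8]=[CH:4]1.FC(F)[CH:3]=[O:7]>>C[C:5]1=[CH:4][C@@H:8]2C[C@H:2]1[O:7][C@@H:3]2C(F)F`, C8-C3 and C2-O7 form. On both pairings C3-O7, C2-C5 and C4-C8 each drop to a single bond, and C4-C5 rises to a double bond.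

What separates the paths within a pairing? Only the name, endo or exo, taken with the difluoromethyl group as reference. Four paths therefore leave the same two molecules: endo meta, exo meta, endo para and exo para. In each, the reacting atoms form a ring of six atoms at the transition state.

What would one expect from the structures alone? The forecaster reasoned that the methyl group on C5 would push electron density toward C2. It reasoned that C3 would be the electrophilic end of the aldehyde. Pairing C2 with C3 and C8 with O7 should then join the nucleophilic end of the diene to the electrophilic carbon. The forecaster expected that the para paths would lie above the meta paths. The forecaster thought that the difluoromethyl group would gain nothing from the endo position. It expected each exo path to lie slightly below its endo partner. That gap should be smaller than the one between meta and para.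

Now the barriers. Unless the sentence names something else, read every energy as electronic energy at ωB97M-V/def2-TZVP on geometries from B3LYP-D3(BJ)/def2-SVP in the gas phase and every barrier as measured from the separated molecules. The blind forecast that the barriers would rise in the order the exo meta path, the endo meta path, the exo para path and the endo para path does not hold: in rising order of the barrier in electronic energy above the separated molecules at ωB97M-V/def2-TZVP//B3LYP-D3(BJ)/def2-SVP in the gas phase: the endo meta path, 11.2 kcal/mol; the endo para path, 13.0 kcal/mol, and the exo meta path, 13.0 kcal/mol, about the same; the exo para path, 14.9 kcal/mol.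

What do the saddle points look like on the meta paths? The endo meta structure shows 1.95 Å for C2-C3 and 2.17 Å for C8-O7 at the transition state of the endo meta path. Its exo meta counterpart shows 1.94 Å for C2-C3 and 2.21 Å for C8-O7 at the transition state of the exo meta path.

On the para paths the labels change places, with C8-C3 and C2-O7 as the forming bonds. The endo para structure shows 1.96 Å for C8-C3 and 2.15 Å for C2-O7 at the transition state of the endo para path. The exo para structure shows 1.97 Å for C8-C3 and 2.15 Å for C2-O7 at the transition state of the exo para path.

How do these distances translate into bonding? By bond order is meant the Wiberg bond order in the IAO basis, at B3LYP-D3(BJ)/def2-SVP. C2-C3 stands at 52% of its change in bond order at the transition state of the endo meta path, and C8-O7 stands at 31% of its change in bond order. C2-C3 stands at 53% of its change in bond order at the transition state of the exo meta path, and C8-O7 stands at 29% of its change in bond order. C8-C3 stands at 52% of its change in bond order at the transition state of the endo para path, and C2-O7 stands at 32% of its change in bond order. C8-C3 stands at 51% of its change in bond order at the transition state of the exo para path, and C2-O7 stands at 32% of its change in bond order.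

Where do the saddle points stand along their paths? In the calculation, the transition state is central in all four paths.

What does the endo or exo name mean for the meta pairing? The barrier in electronic energy above the separated molecules at ωB97M-V/def2-TZVP//B3LYP-D3(BJ)/def2-SVP in the gas phase of the exo meta path lies 1.8 kcal/mol above that of the endo meta path. Between these two, the endo meta path is favoured over the exo meta path, of the paths computed.

Now the two endo paths, which differ in their pairing. The barrier in electronic energy above the separated molecules at ωB97M-V/def2-TZVP//B3LYP-D3(BJ)/def2-SVP in the gas phase of the endo meta path lies 1.8 kcal/mol below that of the endo para path. The four barriers show a range of 3.7 kcal/mol between the lowest and the highest value of the barrier in electronic energy above the separated molecules at ωB97M-V/def2-TZVP//B3LYP-D3(BJ)/def2-SVP in the gas phase in the series.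

Each path ends in its own bicyclic product. The endo meta product `CC1=C[C@@H]2C[C@H]1[C@H](C(F)F)O2` comes with a reaction energy of -20.4 kcal/mol in electronic energy between the separate, relaxed molecules of the two sides at ωB97M-V/def2-TZVP//B3LYP-D3(BJ)/def2-SVP in the gas phase on the endo meta path. The exo meta product `CC1=C[C@@H]2C[C@H]1[C@@H](C(F)F)O2` comes with a reaction energy of -19.6 kcal/mol in electronic energy between the separate, relaxed molecules of the two sides at ωB97M-V/def2-TZVP//B3LYP-D3(BJ)/def2-SVP in the gas phase on the exo meta path. The endo para product `CC1=C[C@@H]2C[C@H]1O[C@@H]2C(F)F` comes with a reaction energy of -19.8 kcal/mol in electronic energy between the separate, relaxed molecules of the two sides at ωB97M-V/def2-TZVP//B3LYP-D3(BJ)/def2-SVP in the gas phase on the endo para path. The exo para product `CC1=C[C@@H]2C[C@H]1O[C@H]2C(F)F` comes with a reaction energy of -19.3 kcal/mol in electronic energy between the separate, relaxed molecules of the two sides at ωB97M-V/def2-TZVP//B3LYP-D3(BJ)/def2-SVP in the gas phase on the exo para path.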